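The reactant `C[C@@H:3]1/C(=N/O)[CH2:9][NH:6]1` is a ring of four atoms. C3 carries a methyl group and the hydrogen H3. On one side C3 is bonded to the ring nitrogen N6, on the other to the ring carbon that bears the oxime group. C9 is a methylene carbon; one of its hydrogens is H9. C9 is bonded to N6 as well and to the same oxime carbon. C3 and C9 thus stand across the ring from each other, each next to both remaining ring atoms.

The products are `C[C+:3]1C([N-]O)=[CH:9][NH:6]1` and `[H][H]`. Three bonds are redrawn. C3-H3 breaks, C9-H9 breaks, and H3-H9 forms. In the ring product as drawn, C3 has a positive formal charge, the former oxime nitrogen has a negative one and is now singly bonded to the ring, and C9 is doubly bonded to the carbon that bears this nitrogen. The atoms H3, C3, N6, C9 and H9 make up the ring of five atoms at the transition state.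

Three questions are open. Do the two bonds from carbon to hydrogen give way jointly or in sequence? Where on the path does the transition state lie? How high is the barrier?

Two conventions come in here: energies are given in electronic energy at B3LYP-D3(BJ)/def2-SVP in the gas phase, unless something else is named, and a barrier is counted from the minimum at the reactant end of the path; the charges are IAO charges and the bond orders are of Wiberg's kind, in the IAO basis.

What is there to look at on the climb? The distance between the two hydrogens, and the two bonds that hold them to the ring. The calculation gives a point on this side of the summit: at 26% of the stretch of the path in which the bonds change the electronic energy at B3LYP-D3(BJ)/def2-SVP in the gas phase is 68.9 kcal/mol above the minimum at the reactant end of the path, with H3-H9 at 1.23 Å (bond order 0.21), C3-H3 at 1.51 Å (0.62), C9-H9 at 1.43 Å (0.66).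

How do the two breaking bonds stand to each other over the whole course? According to the calculation, along the path C3-H3 and C9-H9 change together. The new bond between the hydrogens is tied to them too: along the path C9-H9 and H3-H9 change together.

Where is the summit? The calculation finds that the transition state lies at 50% of the stretch of the path in which the bonds change.

How high is it? The calculation gives a barrier of 81.0 kcal/mol in electronic energy above the minimum at the reactant end of the path at B3LYP-D3(BJ)/def2-SVP in the gas phase. With the energy taken anew on the same geometry it gives a barrier of 88.4 kcal/mol in electronic energy above the minimum at the reactant end of the path at ωB97M-V/def2-TZVP//B3LYP-D3(BJ)/def2-SVP in the gas phase.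

What remains to look at beyond the summit is the hydrogen molecule, its distance from C3 and C9, and the energy there. Near the product end the calculation shows that at 96% of the stretch of the path in which the bonds change the electronic energy at B3LYP-D3(BJ)/def2-SVP in the gas phase is 75.8 kcal/mol above the minimum at the reactant end of the path, with H3-H9 at 0.80 Å (bond order 0.90), C3-H3 at 2.39 Å (0.05), C9-H9 at 2.18 Å (0.07).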